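What the forecaster could see: the two structures, the bonds that change, the level, the medium and the question asked. What it could not see: any number from the calculation. I should keep that in mind when going through this one later.

The step as drawn is `CS[c:5]1o[cH:3][cH:4][cH:6]1.FC(F)[CH:8]=[O:9]>>CS[C@:5]12O[C@H:3]([CH:4]=[CH:6]1)[O:9][C@@H:8]2C(F)F`.

As drawn, from left to right, this step is a hetero-Diels-Alder reaction of a diene with a heterodienophile.

Partner A is `CS[c:5]1[cH:6][cH:4][cH:3]o1`, which bears C3, C4, C5 and C6, and partner B is `[O:9]=[CH:8]C(F)F`, which bears C8 and O9.

Reading the drawing first. Partner A is a ring of five atoms: the ring oxygen sits between C3 and C5, and C4 and C6 complete the ring. C5 carries the methylthio group, and C3 carries a hydrogen. Partner B is an aldehyde: C8 is doubly bonded to O9 and carries the difluoromethyl group. Two bonds form, C5-C8 and C3-O9. The ring oxygen stays bonded to both C3 and C5, so the product is bridged. In the drawn product C8-O9 drops to a single bond, C5-C6 and C4-C3 each drop to a single bond, and C6-C4 rises to a double bond.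

Now the forecaster's reasoning. The forecaster judged the ring to be a reluctant diene and the carbonyl group to be a weak dienophile. It reasoned that the difluoromethyl group would pull electron density from C8 and lower the empty orbital of the aldehyde. It expected the methylthio group to raise the filled orbital of the ring, and it thought that both effects would bring the partners closer electronically. The forecaster weighed these features against each other to guess a barrier.

The forecaster expected electron density to flow from the ring into the carbonyl group. It reasoned that positive character would spread onto C3 with help from the ring oxygen, and that negative character would sit on O9. It guessed that C5-C8 would be well on its way at the saddle point, and that C3-O9 would stay long because it would close mostly beyond the saddle point. It judged that the transition state would be central overall, since C5-C8 would be fairly formed, C3-O9 would be hardly formed and the ring would be changed only in part.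

Now the calculation, starting with the height of the climb. The level is ωB97M-V/def2-TZVP//B3LYP-D3(BJ)/def2-SVP in the gas phase, the energies are given in electronic energy and a barrier is counted from the separated molecules, unless something else is named.

On the geometries optimised at B3LYP-D3(BJ)/def2-SVP, the saddle point's and those of the minima on both sides, the barrier in electronic energy above the separated molecules in the gas phase comes to 16.1 kcal/mol at B3LYP-D3(BJ)/def2-SVP, 21.0 kcal/mol at B3LYP-D3(BJ)/def2-TZVP, 19.8 kcal/mol at ωB97X-D/6-311+G(d,p), 22.1 kcal/mol at ωB97X-D/def2-TZVP and 18.4 kcal/mol at ωB97M-V/def2-TZVP.

The blind forecast of 24.0 kcal/mol for the barrier in electronic energy above the separated molecules at ωB97M-V/def2-TZVP//B3LYP-D3(BJ)/def2-SVP in the gas phase turned out 5.6 kcal/mol too high.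

For the whole step the calculation has a reaction energy that comes to -3.8 kcal/mol between the separate, relaxed molecules of the two sides, in electronic energy at ωB97M-V/def2-TZVP//B3LYP-D3(BJ)/def2-SVP in the gas phase.

Next, how the climb splits into the cost of bending the partners and what they get back from each other. The 28.7 kcal/mol of electronic energy to distort partner A, the 19.5 kcal/mol of electronic energy to distort partner B and the electronic interaction energy of -32.1 kcal/mol between them add up to the barrier of 16.1 kcal/mol in electronic energy above the separated molecules at B3LYP-D3(BJ)/def2-SVP in the gas phase.

The electronic distortion energy of partner A at B3LYP-D3(BJ)/def2-SVP in the gas phase, 28.7 kcal/mol, is larger than that of partner B, 19.5 kcal/mol.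

On the frontier orbitals, the gap from the HOMO of partner B to the LUMO of partner A at B3LYP-D3(BJ)/def2-SVP, 7.6 eV, is larger than the gap from the HOMO of partner A to the LUMO of partner B at B3LYP-D3(BJ)/def2-SVP, 4.1 eV.

A check on the medium: the barrier, counted from the separated molecules, moves by 0.8 kcal/mol on the way from the gas phase into a conductor-like polarizable continuum model of acetonitrile, at B3LYP-D3(BJ)/def2-SVP, in electronic energy: the two values count as about the same.

Then the shape of the path. Along the path the bonds change in one stage.

The optimised saddle point has C5-C8 measuring 1.91 Å at the transition state.

The forecast of 2.10 Å for C5-C8 turned out 0.19 Å too long.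

The second new bond comes out with C3-O9 measuring 1.97 Å.

For this bond, the forecast of 2.45 Å for C3-O9 turned out 0.48 Å too long.

The closed product has C5-C8 measuring 1.58 Å at the product end of the path and C3-O9 measuring 1.46 Å.

How far have the bonds come at the saddle point? The charges are IAO charges and the bond orders are of Wiberg's kind, in the IAO basis, at B3LYP-D3(BJ)/def2-SVP.

The two new bonds stand at C5-C8 with a bond order of 0.56 at the transition state and C3-O9 with a bond order of 0.38.

The old ring bonds show C6-C4 with a bond order of 1.63, C5-C6 with a bond order of 1.17 and C4-C3 with a bond order of 1.22.

The old carbonyl bond comes in as C8-O9 with a bond order of 1.34.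

C5-C8 has made 61% of its change in bond order, and C3-O9 has made 42% of its change in bond order.

The two forming bonds have made 52% of their change in bond order on average, with a synchronicity of 0.82 at the transition state.

As for the look of the saddle point, the blind forecast that the transition state would be central holds: the transition state is central.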